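How far along its path does the saddle point lie when this tetrazole sheds dinitrogen, and does this step go with others of its kind?

Let us begin at the reactant end of the path, before any bond has started to change, and read the structures. The whole reaction, with labels on the reacting atoms, is `C[n:4]1[n:3][n:1][c:7](-c2ccc(-c3cccc(C(F)(F)F)c3)o2)[n:8]1>>C[N-:4][N+:8]#[C:7]c1ccc(-c2cccc(C(F)(F)F)c2)o1.[N:3]#[N:1]`.

The step drawn here, read from left to right, is a loss of dinitrogen from a 2,5-disubstituted tetrazole to a nitrile imine.

On the left stands one neutral molecule, `C[n:4]1[n:3][n:1][c:7](-c2ccc(-c3cccc(C(F)(F)F)c3)o2)[n:8]1`. Its core is a five-membered ring of four nitrogens and one carbon. Going round this ring we meet N4, N3, N1, C7 and N8, and N8 is bonded back to N4. The two substituents sit on N4 and C7. N4 carries a methyl group. C7 carries a furan ring, joined through a furan carbon next to the furan oxygen. The other carbon next to that oxygen bears a phenyl ring, and this phenyl ring has a trifluoromethyl group in the meta position. N3, N1 and N8 carry no substituent.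

On the right stand two molecules. One is dinitrogen, `[N:3]#[N:1]`, made up of N3 and N1. The other is the nitrile imine `C[N-:4][N+:8]#[C:7]c1ccc(-c2cccc(C(F)(F)F)c2)o1`, an open chain that runs from the methyl group through N4 and N8 to C7, with the furan ring still on C7. It is drawn with a negative formal charge on N4, a positive formal charge on N8 and a triple bond between N8 and C7.

Setting the two sides against each other, we can name the bonds involved. Two ring bonds break: C7-N1 and N4-N3. They are the two bonds that tie the pair N3 and N1 to the rest of the ring, and that pair leaves as one molecule. No bond forms between atoms that were apart in the reactant. The other three ring bonds survive. N3-N1 stands as the triple bond of dinitrogen on the right, C7-N8 stands as the triple bond of the chain, and N8-N4 is drawn there as a single bond. Each broken bond therefore has one end on a substituted atom: N4 with its methyl group and C7 with its furan ring. These two atoms become the ends of the chain. None of the bonds inside the methyl group, the furan ring, the phenyl ring or the trifluoromethyl group is among those that change.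

Energies are electronic, at B3LYP-D3(BJ)/def2-SVP in the gas phase, counted from the minimum at the reactant end of the path; how far a bond has come means the share made of its change in Wiberg bond order between the path's two ends. This step's barrier is 43.8 kcal/mol and its reaction energy +21.8 kcal/mol. The saddle point has C7-N1 at 1.81 Å (bond order 0.53) and N4-N3 at 2.11 Å (bond order 0.36). At the saddle point the two breaking bonds have come 67% of their way on the mean; its class, 278 steps computed alike, has a median of 68%, with eight of ten from 67% to 71%: this step lies at the lower edge of that span, within a point of its end. Up to a reaction energy of +19.6 kcal/mol, their median, these steps make up the less uphill half, with saddle points at a median of 68%; the other half at 68%: within a point of each other: in this class the two halves do not part; this step is of the more uphill half. Three classes, computed alike and ordered by their median reaction energies, each with that median and, behind it, the median of how far the bonds have come at its saddle points: a gas-phase four-centre addition of a single alcohol molecule across the two carbons of a ketene, 31 steps: -38.8 kcal/mol, 46%; a Diels-Alder reaction of a 2-pyrone with an alkyne, 234 steps: -32.0 kcal/mol, 33%; this step's class, 278 steps: +19.6 kcal/mol, 68%. A next step of this step's class has 3 points to allow for around the class's median: eight of ten or more of its steps keep within that.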